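Which bonds have to be made and broken in `FC(F)(F)[C:1]#[N+:2][O-:7].CO/[CH:5]=[CH:8]\C>>CO[C@@H:5]1[O:7][N:2]=[C:1](C(F)(F)F)[C@@H:8]1C`, and how far apart do its barriers lie between two kinds of calculation?

The step drawn here, read from left to right, is a 1,3-dipolar cycloaddition of a nitrile oxide to an alkene.

The bonds to be made are C1-C8 and O7-C5, two new single bonds. No link between two atoms is lost: C1-N2 drops to a double bond, and C8-C5 drops to a single bond.

Now look at what carries these atoms. One partner is trifluoroacetonitrile oxide. In it, C1 bears the trifluoromethyl group and is triple-bonded to N2, and N2 is joined to O7. As drawn, N2 has a formal positive charge and O7 a formal negative charge, so the molecule is neutral overall and its charges are separated.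

The other partner is an enol ether, and its double bond joins C5 and C8. C5 bears a methoxy group and one hydrogen, C8 a methyl group and one hydrogen, and the methoxy and methyl groups are drawn cis across that double bond. The pairing of the ends is fixed by the drawing: C1 meets the carbon with the methyl group, and O7 meets the carbon with the methoxy group.

The product holds a new five-membered ring of O7, N2, C1, C8 and C5, with a double bond between C1 and N2 inside it and no formal charges. C5 now bears the methoxy group and the ring oxygen O7, C8 bears the methyl group and C1, and both C5 and C8 are drawn as stereocentres.

Geometries from B3LYP-D3(BJ)/def2-SVP; on them electronic energies in the gas phase, barriers from the complex of the two partners. Counted from the separated molecules this step's barrier at B3LYP-D3(BJ)/def2-SVP is 1.9 kcal/mol: the two first bind to a complex 6.8 kcal/mol below them, and it is from that complex that the climb to the saddle point starts; so the barriers here count from it. Keep basis-set superposition in mind: with a double-zeta basis, partners that sit close use each other's basis functions, so the complex and the saddle point both come out a few kcal/mol too low relative to the separated molecules. This step's barrier reads 8.7 kcal/mol at B3LYP-D3(BJ)/def2-SVP and 9.0 kcal/mol at B3LYP-D3(BJ)/def2-TZVP, a move by +0.3 kcal/mol. Of its class 1,474 steps are computed alike: for them that move has a median of +0.7 kcal/mol, and eight of ten lie between +0.1 kcal/mol and +1.2 kcal/mol: this step lies inside that span. The barrier at B3LYP-D3(BJ)/def2-SVP with the class's median added came within 0.6 kcal/mol of the barrier at B3LYP-D3(BJ)/def2-TZVP in eight of ten or more of these steps: allow for as much on a next step of the class. For this step too the sum came within the allowance: 9.4 kcal/mol, 0.4 kcal/mol from its barrier at B3LYP-D3(BJ)/def2-TZVP; with nothing added the two barriers lie 0.3 kcal/mol apart; this step is one of the 1,474 steps counted.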